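`CC[N+:6](=[CH2:4])[O-:8].FC(F)C[C:7]#[CH:5]`

Two bonds have to be made, C4-C5 and O8-C7, and the drawing marks none that has to be broken outright. Look at the neighbours as well: C4-N6 drops to a single bond, and C5-C7, drawn triple on the left, is drawn double on the right. The reaction as drawn is `CC[N+:6](=[CH2:4])[O-:8].FC(F)C[C:7]#[CH:5]>>CC[N:6]1[CH2:4][CH:5]=[C:7](CC(F)F)[O:8]1`.

The step drawn here, read from left to right, is a 1,3-dipolar cycloaddition of a nitrone to an alkyne.

Check the drawing atom by atom and take nothing on trust. On the left, N6 carries the ethyl group and the formal positive charge, is doubly bonded to the methylene carbon C4, and is singly bonded to O8, which carries the formal negative charge. The second molecule ends in C5, which bears one hydrogen; C5 is triply bonded to C7, and C7 carries a methylene group that leads to a carbon with two fluorines. On the right, the formal charges are gone. The product as drawn holds a ring of five atoms. Walking round it, one meets N6, C4, C5, C7 and O8, and O8 is bonded back to N6. The ethyl group stays on N6, and the fluorinated chain stays on C7.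

A number needs its terms. Unless something else is named, an energy here is an electronic energy at B3LYP-D3(BJ)/def2-SVP in the gas phase and a barrier is counted from the complex of the two partners. By bond order is meant the Wiberg bond order in the IAO basis, by charge the IAO charge.

Start with the two new bonds, C4-C5 and O8-C7: what lengths and bond orders do they have at a point inside the stretch where they change, and what is the energy there? At 25% of the stretch of the path in which the bonds change, the electronic energy at B3LYP-D3(BJ)/def2-SVP in the gas phase is 11.8 kcal/mol above the complex of the two partners, with C4-C5 at 2.34 Å (bond order 0.19), O8-C7 at 2.33 Å (0.15).

Where does the transition state lie? The transition state lies at 39% of the stretch of the path in which the bonds change.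

And how far have C4-C5 and O8-C7 come there in bond order? At the transition state the two forming bonds stand, on average, at 31% of their change in bond order; under 40% counts as early and over 60% as late, so it is early; the per cent of the stretch measures something else, the place on the way.

How high does that saddle point stand? The calculation puts the climb at a 14.0 kcal/mol barrier in electronic energy above the complex of the two partners at B3LYP-D3(BJ)/def2-SVP in the gas phase. Right beside it stands a 16.9 kcal/mol barrier in electronic energy above the complex of the two partners at ωB97M-V/def2-TZVP//B3LYP-D3(BJ)/def2-SVP in the gas phase. The path has a single stage.

Which lengths and bond orders do C4-C5 and O8-C7 have at the close of the stretch? At 100% of the stretch of the path in which the bonds change, the electronic energy at B3LYP-D3(BJ)/def2-SVP in the gas phase is 36.3 kcal/mol below the complex of the two partners, with C4-C5 at 1.54 Å (bond order 0.99), O8-C7 at 1.46 Å (0.96). The point at 100% of that stretch is not the path's end: its energy stands 7.3 kcal/mol above the minimum at the product end of the path. In the calculation the step comes with a reaction energy of -43.6 kcal/mol in electronic energy between the minima at the two ends of the path at B3LYP-D3(BJ)/def2-SVP in the gas phase.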